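The forecaster could see the drawn structures, the list of bonds that change, the method and the medium. It could see no energy, no distance and no bond order from the calculation. The starting material is the amino alcohol `CNC(C)(C)CO`, and the products are the aldehyde `CNC(C)(C)C=O` and dihydrogen, `[H][H]`. With labels, the step is `CNC(C)(C)[CH2:1][OH:5]>>CNC(C)(C)[CH:1]=[O:5].[H][H]`. The carbinol carbon C1 carries H1, and the hydroxyl oxygen O5 carries H5. C1-H1 breaks, O5-H5 breaks, and H5-H1 forms. As drawn, C1-O5 rises to a double bond. The four reacting atoms C1, O5, H5 and H1 close a ring of four atoms at the transition state. Next to C1 sits a carbon with two methyl groups and the methylamino group.

The forecaster reasoned that two bonds to hydrogen have to be paid for with only one new bond between the hydrogens and a stronger carbon-oxygen bond. It reasoned that the tight four-centre arrangement would give poor orbital overlap, and that two hydrogens of opposite polarity would still have to come close. The forecaster thought the neighbouring carbon and its nitrogen could offer no direct electronic help to the reacting atoms. A large barrier was therefore expected. For the geometry, the forecaster argued that the hydrogen on carbon should leave like a hydride, so that its bond to carbon would have to be mostly broken at the top of the path. The bond from oxygen to hydrogen was expected to be stretched as well, though by a smaller amount. The forecaster judged that the carbon-oxygen bond would still keep much single-bond character there and that the hydrogen molecule would not yet be made, so it called the transition state central.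

Now to the optimised structures, starting with the bond from carbon to hydrogen. The alcohol starts with a C1-H1 distance of 1.11 Å at the reactant end of the path, and the saddle point has a C1-H1 distance of 1.48 Å at the transition state. The forecast of 1.50 Å for C1-H1 is 0.02 Å longer than the calculated value and counts as a hit. The hydroxyl bond comes next. The calculation finds an O5-H5 distance of 0.97 Å at the reactant end of the path, and at the top of the path an O5-H5 distance of 1.38 Å at the transition state. On this distance, the forecast of 1.25 Å for O5-H5 is 0.13 Å shorter than the calculated value and counts as a hit. Between the two hydrogens the saddle point shows an H5-H1 distance of 1.01 Å, and the finished molecule has an H5-H1 distance of 0.76 Å at the product end of the path. The structure is a true saddle point with a single imaginary frequency of 2122i cm-1.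

How far has each bond changed at that point? A word on definitions is needed: charges are IAO charges and bond orders are Wiberg bond orders in the IAO basis, at B3LYP-D3(BJ)/def2-SVP. For the bond from carbon, C1-H1 has covered 60% of the way to its product bond order at the transition state. For the hydroxyl bond, O5-H5 has covered 80% of the way to its product bond order. It is thus further broken than C1-H1, and the guess that it would be the less stretched of the two does not hold. For the new bond, H5-H1 has covered 28% of the way to its product bond order. The carbon-oxygen link appears as C1-O5 with a bond order of 1.16. Over the whole set, on average the three forming and breaking bonds stand at 56% of their change in bond order. As to where the saddle point lies on the path, the blind forecast that the transition state would be central holds: the transition state is central.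

The charges tell where the electrons go. The hydrogen on carbon is computed as H1 with a charge of 0.10 e at the reactant end of the path and then as H1 with a charge of -0.06 e at the transition state. Its carbon goes from C1 with a charge of -0.03 e at the reactant end of the path to C1 with a charge of 0.19 e at the transition state.

What remains is the cost in energy, and the convention has to be fixed for that: unless something else is named, an energy here is an electronic energy at M06-2X/def2-TZVP on geometries from B3LYP-D3(BJ)/def2-SVP in the gas phase, and a barrier is counted from the minimum at the reactant end of the path. The step as a whole has a reaction energy in electronic energy between the minima at the two ends of the path at M06-2X/def2-TZVP//B3LYP-D3(BJ)/def2-SVP in the gas phase that comes to 25.3 kcal/mol. Two other methods were applied to the same structures. One gives a barrier in electronic energy above the minimum at the reactant end of the path at B3LYP-D3(BJ)/def2-SVP in the gas phase that comes to 87.4 kcal/mol. The other yields a barrier in electronic energy above the minimum at the reactant end of the path at ωB97M-V/def2-TZVP//B3LYP-D3(BJ)/def2-SVP in the gas phase that comes to 89.6 kcal/mol. The reference method of this account leads to a barrier in electronic energy above the minimum at the reactant end of the path at M06-2X/def2-TZVP//B3LYP-D3(BJ)/def2-SVP in the gas phase that comes to 91.0 kcal/mol. The blind forecast of 80.0 kcal/mol for the barrier in electronic energy above the minimum at the reactant end of the path at M06-2X/def2-TZVP//B3LYP-D3(BJ)/def2-SVP in the gas phase lies 11.0 kcal/mol under the calculated value.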